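`[CH:8]#[N+:7][O-:6].COc1ccc(C[C:5]#[CH:2])cc1>>COc1ccc(C[c:5]2[cH:8][n:7][o:6][cH:2]2)cc1`

`Br[C:8]#[N+:7][O-:6].COc1ccc(C[C:5]#[CH:2])cc1>>COc1ccc(C[c:5]2[c:8](Br)[n:7][o:6][cH:2]2)cc1`

The pair shown is made of two reactions of a single class: from left to right as drawn, a 1,3-dipolar cycloaddition of a nitrile oxide to an alkyne each time.

The single change between the two structures is the atom on C8: a hydrogen in the hydrogen member, a bromine in the bromo member. On the left-hand side of each reaction stand two molecules. One is the nitrile oxide, the chain of C8, N7 and O6, with a triple bond C8-N7, a positive formal charge on N7 and a negative formal charge on O6. The other is the alkyne, whose triple bond C5-C2 carries a hydrogen on C2 and, on C5, a methylene group linked to a para-methoxyphenyl ring. On the right-hand side of each reaction stands one neutral molecule with a five-membered ring of C5, C8, N7, O6 and C2. That ring holds two bonds that the left-hand side lacks: C8-C5 forms between the nitrile oxide carbon and the alkyne carbon that bears the methylene group, and O6-C2 forms between the oxygen and the alkyne carbon that bears the hydrogen. Both triple bonds are gone: C8-N7 and C5-C2 are each drawn as double bonds in the ring. The changed group sits directly on an atom whose bonds change. On the left-hand side it is bonded to C8 of the triple bond C8-N7; on the right-hand side it is bonded to C8 in the ring, between C5 and N7.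

For both members the reaction energy is taken between the separate, relaxed molecules of the two sides, right-hand side less left-hand side; the reaction energies compared are electronic ones, from the single level B3LYP-D3(BJ)/def2-SVP; two reaction energies within 1.0 kcal/mol of each other are too close to call; otherwise the more negative one is named as the lower; reactants and products keep their gas-phase structures, and the solvent model is applied to these in a single-point calculation.

The reaction energies in the gas phase are -81.3 kcal/mol (the hydrogen member) and -88.8 kcal/mol (the bromo member); the bromo member's reaction energy is the lower of the two, by 7.5 kcal/mol.

For the reaction energy in a conductor-like polarizable continuum model of acetonitrile the calculation returns -79.6 kcal/mol for the hydrogen member and -88.0 kcal/mol for the bromo member: a difference of 8.4 kcal/mol, and the bromo member lies lower.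

On paper, the bromo member's reaction forwards and the hydrogen member's backwards add up to an exchange, whose energy is the bromo member's reaction energy less the hydrogen member's.

The step from the gas phase to the conductor-like model of acetonitrile changes the reaction energy of the hydrogen member by +1.7 kcal/mol and that of the bromo member by +0.8 kcal/mol; the difference was -7.5 kcal/mol and becomes -8.4 kcal/mol: a change of 0.9 kcal/mol.

Within the class (101 counted pairs from 82 reactions), the median sizes are 2.1 kcal/mol for the shift of a reaction energy and 0.4 kcal/mol for the change of a difference; in eight pairs out of ten the change stays at 0.9 kcal/mol or less; of 61 pairs with a lower member in the gas phase, that member is still the lower in the conductor-like model of acetonitrile in 55, the other one in none, and the call is too close in 6; that count includes this pair.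

Given a further pair from this class, take the difference in the conductor-like model of acetonitrile to be its value in the gas phase: within 0.9 kcal/mol of that value eight times out of ten; of the 61 ranked pairs the ranking survives in 55; single reaction energies are shifted at least twice as much, 2.1 kcal/mol against 0.4 kcal/mol in the median; whether the continuum model is right in itself, these counts do not say.

Carried over unchanged, this pair's difference would be off by 0.9 kcal/mol, within the 0.9 kcal/mol allowed; and the bromo member keeps the lower reaction energy from the gas phase to the conductor-like model of acetonitrile.

How often such an estimate holds was counted on some computed cases of the class; for further cases it may hold less often.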